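`O[C@H]1C[C@]2(C1)[NH:6][CH2:8]2`

Question: for the shift of H8 from C8 to N6 in `O[C@H]1C[C@]2(CN2)C1`, how high is the barrier at each of the levels applied to the same set of optimised structures?

Answer. Start with what the drawing shows. The labelled reactant is `O[C@H]1C[C@]2(C1)[NH:6][CH2:8]2`. N6 and C8 are bonded to each other and both are bonded to the same spiro carbon, so they belong to a three-membered ring. That spiro carbon is also a member of a four-membered carbon ring, which carries a hydroxyl group on the carbon opposite the spiro centre. N6 bears one hydrogen. C8 is a methylene group, and H8 is one of its hydrogens. The hydroxyl group is attached to neither of the two labelled heavy atoms.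

The product is `O[C@H]1C[C@]2(C1)[NH2+:6][CH-:8]2`. In it N6 has two hydrogens and a formal positive charge, while C8 keeps one hydrogen and has a formal negative charge. Both rings are drawn as they were, and so is the hydroxyl group. Two bonds change. C8-H8 breaks. N6-H8 forms. The hydrogen therefore passes between two neighbouring ring atoms, and a neutral molecule turns into one with two opposite formal charges on adjacent atoms.

Two things are open. How high is the barrier for this transfer? By how many units does the number differ when other levels are applied to the saddle point and the minima on both sides of it? First the convention for every energy below: the level is B3LYP-D3(BJ)/def2-SVP in the gas phase and the energies are given in electronic energy, unless something else is named; a barrier is counted from the minimum at the reactant end of the path.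

For the climb from `O[C@H]1C[C@]2(CN2)C1` to the saddle point, the barrier in electronic energy above the minimum at the reactant end of the path in the gas phase, always with the saddle point and the minima on both sides as optimised at B3LYP-D3(BJ)/def2-SVP, comes to 66.3 kcal/mol at B3LYP-D3(BJ)/def2-SVP, 66.9 kcal/mol at B3LYP/def2-SVP, 67.8 kcal/mol at M06-2X/def2-TZVP and 65.5 kcal/mol at ωB97M-V/def2-TZVP.

The reaction energies belong in a paragraph of their own. At the geometry's own level the calculation finds a reaction energy of 51.2 kcal/mol in electronic energy between the minima at the two ends of the path at B3LYP-D3(BJ)/def2-SVP in the gas phase. Leaving out the dispersion term yields a reaction energy of 51.4 kcal/mol in electronic energy between the minima at the two ends of the path at B3LYP/def2-SVP//B3LYP-D3(BJ)/def2-SVP in the gas phase. Next comes a reaction energy of 50.8 kcal/mol in electronic energy between the minima at the two ends of the path at M06-2X/def2-TZVP//B3LYP-D3(BJ)/def2-SVP in the gas phase. The fourth value is a reaction energy of 49.5 kcal/mol in electronic energy between the minima at the two ends of the path at ωB97M-V/def2-TZVP//B3LYP-D3(BJ)/def2-SVP in the gas phase.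

Now the shifts of the barrier against the geometry's own level, in the same order. As for the dispersion term, at B3LYP-D3(BJ)/def2-SVP, in electronic energy, the D3(BJ) dispersion term moves the barrier, counted from the minimum at the reactant end of the path, by 0.6 kcal/mol, which counts as about the same. For the next level, going from B3LYP-D3(BJ)/def2-SVP to M06-2X/def2-TZVP//B3LYP-D3(BJ)/def2-SVP, in electronic energy in the gas phase, raises the barrier, counted from the minimum at the reactant end of the path, by 1.5 kcal/mol. For the remaining one, going from B3LYP-D3(BJ)/def2-SVP to ωB97M-V/def2-TZVP//B3LYP-D3(BJ)/def2-SVP, in electronic energy in the gas phase, moves the barrier, counted from the minimum at the reactant end of the path, by 0.8 kcal/mol, which counts as about the same.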